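In `C[Si](C)(C)c1cccc[n:7]1.[CH2:8]1[O:1][O:3]1>>C[Si](C)(C)c1cccc[n+:7]1[O-:1].[CH2:8]=[O:3]` the forecaster pictured the nitrogen lone pair of the pyridine ring attacking one oxygen of the three-membered ring. The step drawn here, read from left to right, is an oxidation of a pyridine at nitrogen to its N-oxide by a dioxirane. On the drawing, N7 is the one nitrogen of a six-membered ring, and the trimethylsilyl group stands on the ring carbon next to it. O1, O3 and C8 make up the three-membered ring, and C8 carries two hydrogens. To reach the products, N7-O1 forms, O1-O3 breaks and O1-C8 breaks, so O1 ends up on N7 and O3 stays on C8 in formaldehyde. Partner A is `C[Si](C)(C)c1cccc[n:7]1`, which bears N7, and partner B is `[CH2:8]1[O:1][O:3]1`, which bears O1, O3 and C8.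

The forecaster reasoned that a very electrophilic dioxirane and a competent nucleophile in the pyridine should give a low barrier. It judged that the trimethylsilyl group would help the nitrogen slightly and get in the way of the oxygen, and that the two effects would roughly cancel. For the transition state the forecaster expected N7-O1 still to be long and O1-O3 to have stretched only moderately from its ring value. It argued that forming a carbonyl and an N-oxide should release enough energy to favour an early, reactant-like saddle point.

I look at the geometry first. The saddle point carries a single imaginary frequency of 264i cm-1. The path has a single stage. Take the new bond between nitrogen and oxygen. In the finished N-oxide it comes to an N7-O1 distance of 1.28 Å at the product end of the path, and the saddle point has an N7-O1 distance of 1.88 Å at the transition state. The forecast of 1.97 Å for N7-O1 was 0.09 Å too long, which counts as a hit. Next comes the bond between the two ring oxygens. The path opens with an O1-O3 distance of 1.49 Å at the reactant end of the path and reaches an O1-O3 distance of 1.87 Å at the transition state. For this bond, the forecast of 1.85 Å for O1-O3 was 0.02 Å too short, which counts as a hit. The third bond in the drawing is O1-C8, with an O1-C8 distance of 1.38 Å at the reactant end of the path and an O1-C8 distance of 1.41 Å at the transition state.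

Next I want a measure of bonding. The bond orders are of Wiberg's kind, in the IAO basis and the charges are IAO charges. The saddle point has N7-O1 with a bond order of 0.42 at the transition state, O1-O3 with a bond order of 0.52 and O1-C8 with a bond order of 0.89. The remaining ring bond has O3-C8 with a bond order of 1.11. Set against where each bond starts and ends, N7-O1 has made 33% of its change in bond order. Likewise, O1-O3 has made 48% of its change in bond order. O1-C8 has made 7% of its change in bond order. On average the three forming and breaking bonds stand at 29% of their change in bond order. How far along the path does the top stand? The blind forecast that the transition state would be early holds: the transition state is early.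

Then there is the question of which way the electrons go between the two molecules. The frontier orbitals come first: the gap from the HOMO of partner A to the LUMO of partner B at B3LYP-D3(BJ)/def2-SVP, 5.8 eV, is smaller than the gap from the HOMO of partner B to the LUMO of partner A at B3LYP-D3(BJ)/def2-SVP, 6.7 eV. The charges are next. Partner A has given up 0.41 e of charge at the transition state, and partner B has taken up 0.41 e of charge at the transition state. The ring nitrogen carries N7 with a charge of -0.29 e at the reactant end of the path and then N7 with a charge of -0.05 e at the transition state. On the oxygen that stays with C8, the values are O3 with a charge of -0.23 e at the reactant end of the path and O3 with a charge of -0.45 e at the transition state.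

Now the energies. Unless the sentence names something else, read every energy as electronic energy at B3LYP-D3(BJ)/def2-SVP in the gas phase and every barrier as measured from the separated molecules. Over the whole step the calculation puts a reaction energy of -41.1 kcal/mol at B3LYP-D3(BJ)/def2-SVP in the gas phase, in electronic energy, between the separate, relaxed molecules of the two sides. Both molecules have to change shape to reach the saddle point, and that has a price. The electronic distortion energy of partner B at B3LYP-D3(BJ)/def2-SVP in the gas phase, 23.7 kcal/mol, is larger than that of partner A, 3.4 kcal/mol. On the other side of the ledger stands an electronic interaction energy of -25.9 kcal/mol between the two distorted partners at the transition state at B3LYP-D3(BJ)/def2-SVP in the gas phase.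

The barrier itself comes at the end, and I start with three other methods applied to the same structures. The first of them gives a barrier of 4.5 kcal/mol at B3LYP-D3(BJ)/def2-TZVP//B3LYP-D3(BJ)/def2-SVP in the gas phase, in electronic energy, above the separated molecules. The second gives a barrier of 18.1 kcal/mol at M06-2X/def2-TZVP//B3LYP-D3(BJ)/def2-SVP in the gas phase, in electronic energy, above the separated molecules. The third gives a barrier of 14.8 kcal/mol at ωB97M-V/def2-TZVP//B3LYP-D3(BJ)/def2-SVP in the gas phase, in electronic energy, above the separated molecules. Counting from the complex of the two partners, the calculation has a barrier of 9.1 kcal/mol at B3LYP-D3(BJ)/def2-SVP in the gas phase, in electronic energy, above the complex of the two partners. Counted from the complex of the two partners the barrier in electronic energy at B3LYP-D3(BJ)/def2-SVP in the gas phase is 8.0 kcal/mol higher than counted from the separated molecules. Keep basis-set superposition in mind: with a double-zeta basis, partners that sit close use each other's basis functions, so the complex and the saddle point both come out a few kcal/mol too low relative to the separated molecules. Counted from the separated molecules, the step has a barrier of 1.1 kcal/mol at B3LYP-D3(BJ)/def2-SVP in the gas phase, in electronic energy, above the separated molecules. The blind forecast of 11.0 kcal/mol for the barrier in electronic energy above the separated molecules at B3LYP-D3(BJ)/def2-SVP in the gas phase was 9.9 kcal/mol too high. B3LYP-D3(BJ)/def2-SVP puts this step's reaction energy too low: on the same geometries ωB97M-V/def2-TZVP gives -33.6 kcal/mol.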